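`C[C:5]([O:6][C@@H:9](c1ccc(F)cc1)[CH:8]=[CH2:1])=[CH2:2]`

The ring in which the bonds change runs through six atoms at the saddle point, C2, C5, O6, C9, C8 and C1, in the step `C[C:5]([O:6][C@@H:9](c1ccc(F)cc1)[CH:8]=[CH2:1])=[CH2:2]>>C[C:5](=[O:6])[CH2:2][CH2:1]/[CH:8]=[CH:9]/c1ccc(F)cc1`. As drawn, from left to right, this step is a Claisen-type [3,3]-sigmatropic rearrangement of an allyl vinyl or allyl aryl ether, sulfide or amine. In the reactant, O6 bridges C5 and C9. C5 carries a methyl group and a double bond to the methylene end C2; C9 carries the fluorophenyl group and C8, which is double-bonded to the methylene end C1. Reading across to the product, C2-C1 forms and O6-C9 breaks. C5-O6 rises to a double bond, so a ketone appears at C5. C9-C8 rises to a double bond, drawn trans, and C2-C5 and C8-C1 each drop to a single bond. C9 is a stereocentre in the reactant and no longer one in the product. The saddle point has a boat shape: its six ring atoms lie roughly as in the boat form of cyclohexane, not as in its chair form.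

The saddle point and the minima on both sides were optimised at B3LYP-D3(BJ)/def2-SVP in the gas phase, and each further level is a single point on those geometries. How high is the barrier at each level? What does the reaction energy come to? How far does each barrier stand from the one at the geometry's own level?

Unless something else is named, an energy here is an electronic energy at B3LYP-D3(BJ)/def2-SVP in the gas phase and a barrier is counted from the reactant at its lowest located minimum. For this rearrangement the calculation finds a barrier that comes to 25.9 kcal/mol above the reactant at its lowest located minimum, in electronic energy at B3LYP-D3(BJ)/def2-SVP in the gas phase. The first single point gives a barrier that comes to 33.9 kcal/mol above the reactant at its lowest located minimum, in electronic energy at M06-2X/6-311+G(d,p)//B3LYP-D3(BJ)/def2-SVP in the gas phase. The second yields a barrier that comes to 31.6 kcal/mol above the reactant at its lowest located minimum, in electronic energy at ωB97X-D/6-311+G(d,p)//B3LYP-D3(BJ)/def2-SVP in the gas phase. The third yields a barrier that comes to 34.5 kcal/mol above the reactant at its lowest located minimum, in electronic energy at ωB97X-D/def2-SVP//B3LYP-D3(BJ)/def2-SVP in the gas phase.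

Now the reaction energies, from the reactant across to the ketone. The optimised minima give a reaction energy that comes to -23.2 kcal/mol between the reactant and the product, each at its lowest located minimum, in electronic energy at B3LYP-D3(BJ)/def2-SVP in the gas phase. The first single point gives a reaction energy that comes to -21.3 kcal/mol between the reactant and the product, each at its lowest located minimum, in electronic energy at M06-2X/6-311+G(d,p)//B3LYP-D3(BJ)/def2-SVP in the gas phase. The second yields a reaction energy that comes to -24.6 kcal/mol between the reactant and the product, each at its lowest located minimum, in electronic energy at ωB97X-D/6-311+G(d,p)//B3LYP-D3(BJ)/def2-SVP in the gas phase. The third yields a reaction energy that comes to -24.0 kcal/mol between the reactant and the product, each at its lowest located minimum, in electronic energy at ωB97X-D/def2-SVP//B3LYP-D3(BJ)/def2-SVP in the gas phase.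

There remains the shift of each barrier against the geometry's own level, taken in the same order. For the first single point, from B3LYP-D3(BJ)/def2-SVP to M06-2X/6-311+G(d,p)//B3LYP-D3(BJ)/def2-SVP the barrier, counted from the reactant at its lowest located minimum, rises by 8.0 kcal/mol; both barriers are in electronic energy in the gas phase. For the second, from B3LYP-D3(BJ)/def2-SVP to ωB97X-D/6-311+G(d,p)//B3LYP-D3(BJ)/def2-SVP the barrier, counted from the reactant at its lowest located minimum, rises by 5.7 kcal/mol; both barriers are in electronic energy in the gas phase. For the third, from B3LYP-D3(BJ)/def2-SVP to ωB97X-D/def2-SVP//B3LYP-D3(BJ)/def2-SVP the barrier, counted from the reactant at its lowest located minimum, rises by 8.6 kcal/mol; both barriers are in electronic energy in the gas phase.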